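Start with the groups on the atoms that react: `COC(OC)/[N:2]=[C:5](\C)[N-:9][N+:1]#[C:4]C>>COC(OC)[n:2]1[c:4](C)[n:1][n:9][c:5]1C`. As drawn, from left to right, this step is a ring closure of an N-imidoyl nitrile imine to a 4H-1,2,4-triazole. C4 carries a methyl group and is joined by a triple bond to N1. N1 bears the formal positive charge and is bonded to N9, which bears the formal negative charge. N9 is joined by a single bond to C5, and C5 carries the second methyl group. C5 is joined by a double bond to N2. N2 carries a carbon with two methoxy groups and one hydrogen. C4-N2 forms, and that new bond closes a five-membered ring. C5-N2 drops to a single bond, N9-C5 rises to a double bond, and C4-N1 changes from a triple bond to a double bond. N2 is then bonded to three carbons: C4, C5 and the carbon with the two methoxy groups. The product as drawn carries no formal charge. Every structure stays as optimised in the gas phase; a solvent model changes the energy alone; the barriers told here are electronic energies, all at B3LYP-D3(BJ)/def2-SVP; a barrier is counted from the reactant at its lowest located minimum. This step has a barrier of 3.2 kcal/mol in the gas phase and one of 4.3 kcal/mol in a conductor-like polarizable continuum model of toluene, a shift of +1.1 kcal/mol with the change of medium. Among the steps counted for the class, 44 in all, the median shift of the barrier is +0.5 kcal/mol; eight of ten lie between +0.2 kcal/mol and +0.8 kcal/mol; this step belongs to those counted and lies above that span. For a further step that belongs to this class, add 0.5 kcal/mol to its barrier in the gas phase to estimate the one in the conductor-like model of toluene; the margin on that is 0.3 kcal/mol, the farthest that the span runs from its median; the margin is as wide as the shift scatters in the class and says nothing of a model's accuracy; the margin of this class is larger than half of its median shift (0.3 kcal/mol against 0.5 kcal/mol): in eight of ten counted steps the barrier shifts the same way, by +0.2 kcal/mol at one end and +0.8 kcal/mol at the other. This step's barrier by the rule is 3.2 kcal/mol plus 0.5 kcal/mol, which is 3.7 kcal/mol; the calculation in the conductor-like model of toluene gives 4.3 kcal/mol, so that 0.6 kcal/mol lies between the two, outside the margin; the barrier in the gas phase, left as it is, lies 1.1 kcal/mol from the value computed in the conductor-like model of toluene.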